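How far along its path does the saddle point of this step lie, and does that go with the other steps of its class?

Let us start at the reactant end of the path, before any bond has started to change, and take the drawing slowly: `CC(=O)[CH:8]=[N+:1]=[N-:6].COC(=O)[C:7]#[C:3]C(F)(F)F>>COC(=O)[C:7]1=[C:3](C(F)(F)F)[N:6]=[N:1][C@H:8]1C(C)=O`.

The step drawn here, read from left to right, is a 1,3-dipolar cycloaddition of a diazo compound to an alkyne.

Look at the left-hand molecule. The reacting part of it is a row of three atoms, C8, N1 and N6, with a double bond drawn from C8 to N1 and another from N1 to N6. N1 carries a formal positive charge, and N6, at the end of the row, carries a formal negative charge. C8 holds one hydrogen and an acetyl group, whose carbonyl carbon is joined straight to C8. Neither nitrogen bears any substituent.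

Now the right-hand molecule. Its triple bond runs between C7 and C3, and each of these two carbons has one substituent. C7 bears a methyl ester group, joined through the ester's carbonyl carbon. C3 bears a trifluoromethyl group. Neither carbon has a hydrogen.

What has to happen to get from left to right? Read the connections off the product. C8 is now joined to C7, so C8-C7 is a new bond. N6 is now joined to C3, so N6-C3 is a new bond. Two bonds form, and they link the two ends of the row to the two ends of the triple bond. That closes a ring running C8, C7, C3, N6, N1 and back to C8.

The bonds already present need a look too. C8-N1 drops to a single bond, and C8 keeps its hydrogen and its acetyl group, now as a ring carbon with four single bonds. C7-C3 drops to a double bond, with the ester group still on C7 and the trifluoromethyl group still on C3. N1-N6 is drawn as a double bond on both sides of the arrow, and both formal charges are gone from the product. No bond is drawn as breaking outright: every atom of the two molecules stays in the one product.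

At B3LYP-D3(BJ)/def2-SVP in the gas phase: electronic energies, counted from the complex of the two partners; a bond's progress is the share made of its change in Wiberg bond order between the path's two ends. 16.9 kcal/mol up to the saddle point, -41.3 kcal/mol from end to end of the path. The saddle point has C8-C7 at 2.23 Å (bond order 0.30) and N6-C3 at 2.20 Å (bond order 0.29). The 233 steps of its class, computed alike, have a median of 27% for how far the two forming bonds have come at the saddle point, and eight of ten lie between 23% and 30%; here it is 28% on the mean: this step lies inside that span. Cut in two at their median reaction energy, -44.0 kcal/mol, these steps part so: the more downhill half has its saddle points at a median of 25%, the other half at 28%: in this class the bonds have come less far at the saddle points of the more downhill steps; this step is of the less downhill half. Taken class by class, 87 classes computed alike: the classes' saddle points lie at a median of 27% in the third with the most downhill median reaction energies (-107.9 kcal/mol to -31.5 kcal/mol), 39% in the middle third, 51% in the third at the uphill end (-9.5 kcal/mol to +39.7 kcal/mol); this step's class, at -44.0 kcal/mol, belongs to the first third; for related steps textbooks know this direction, the more downhill the earlier the saddle point, as the Hammond postulate. A next step of this step's class has 4 points to allow for around the class's median: eight of ten or more of its steps keep within that; less far the more downhill that next step is.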